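Take the structures as drawn, and keep your eye on the groups at the reacting atoms: `C=C/[CH:4]=[N+:1](/C)[CH2-:8].C/[CH:5]=[CH:9]\CC#N>>C=C[C@@H:4]1[N:1](C)[CH2:8][C@@H:9](CC#N)[C@H:5]1C`. In the dipole `C=C/[CH:4]=[N+:1](\[CH2-:8])C`, N1 is the middle atom and carries a methyl group. C4 carries a vinyl group, and C8 is a bare methylene end. In the alkene `C/[CH:5]=[CH:9]\CC#N`, C5 carries a methyl group and C9 carries the cyanomethyl group. Two bonds form, C4-C5 and C8-C9, C5-C9 drops to a single bond, and C4-N1 drops to a single bond. The ring of the product, as drawn, has five atoms.

Now make one change. Replace the cyanomethyl group on C9 with a trifluoromethyl group, and the partner becomes `C/[CH:5]=[CH:9]\C(F)(F)F`. Where does the change sit? It sits directly on C9, an atom that takes on a new bond. In the first partner, by contrast, the cyano group stands one methylene away from C9.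

What should this swap do? The forecaster reasoned that the dipole would give electrons to the alkene. The forecaster argued that the cyano group would reach C9 only weakly through the methylene link. To the forecaster, the cyanomethyl alkene would be a poor partner for the dipole. It expected the trifluoromethyl group to pull density directly out of the alkene. The forecaster expected the size of that group to take back part of the advantage. It expected the trifluoromethyl member to have the lower barrier, and it guessed a figure for the gap.

Here the level is ωB97M-V/def2-TZVP//B3LYP-D3(BJ)/def2-SVP in the gas phase, energies are told in electronic energy and a barrier is measured from the separated molecules, save where something else is named. The members are compared by their endo transition states, and the exo ones are left out. The blind forecast that the trifluoromethyl member would have the lower barrier holds: the barrier in electronic energy above the separated molecules at ωB97M-V/def2-TZVP//B3LYP-D3(BJ)/def2-SVP in the gas phase for the trifluoromethyl member, -2.3 kcal/mol, is lower than that for the cyanomethyl member, 1.5 kcal/mol. For the size of the gap, the blind forecast of 2.5 kcal/mol for the gap by which the trifluoromethyl member would lie below the other, both barriers taken in electronic energy above the separated molecules at ωB97M-V/def2-TZVP//B3LYP-D3(BJ)/def2-SVP in the gas phase, came out 1.3 kcal/mol too small, which counts as a hit. Between the two members, the barrier in electronic energy above the separated molecules at ωB97M-V/def2-TZVP//B3LYP-D3(BJ)/def2-SVP in the gas phase of the trifluoromethyl member lies 3.8 kcal/mol below that of the cyanomethyl member.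

Now look at each transition state in turn. Charges are IAO charges and bond orders are Wiberg bond orders in the IAO basis, at B3LYP-D3(BJ)/def2-SVP. Which bond do you ask about first? The change stands on C9, the atom that C8-C9 ties to the dipole. How far has that bond come? The share of its change in bond order that C8-C9 has made at the transition state of the trifluoromethyl member, 25%, is smaller than that at the transition state of the cyanomethyl member, 32%. And how does it stand against the other new bond? At the transition state of the cyanomethyl member, C8-C9 and C4-C5 are about equally far along, and at the transition state of the trifluoromethyl member, C8-C9 and C4-C5 are about equally far along. As for the place on the path, the transition state is early in both members.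

What about the changed carbon itself? The charge on C9 at the transition state of the trifluoromethyl member, -0.25 e, is more negative than that at the transition state of the cyanomethyl member, -0.18 e. At C5, the other alkene carbon, you find a charge of -0.15 e on C5 at the transition state of the cyanomethyl member beside a charge of -0.13 e on C5 at the transition state of the trifluoromethyl member. On the dipole's side, the two members are about the same in the share of its change in bond order that C4-C5 has made, the charge on C4 and the charge on C8, all at the transition state.

Where does the step end? The reaction energy in electronic energy between the separate, relaxed molecules of the two sides at ωB97M-V/def2-TZVP//B3LYP-D3(BJ)/def2-SVP in the gas phase for the cyanomethyl member, -70.0 kcal/mol, is higher than that for the trifluoromethyl member, -71.7 kcal/mol. Finally, turn to the geometry's own method: the barrier in electronic energy above the separated molecules at B3LYP-D3(BJ)/def2-SVP in the gas phase for the cyanomethyl member, -1.6 kcal/mol, is higher than that for the trifluoromethyl member, -5.8 kcal/mol.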